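Start with the groups in `C[C:8]([CH3:1])=[CH:2]/[C:7](C)=[N:4]/c1ccccc1F>>C[C:8](=[CH2:1])/[CH:2]=[C:7](/C)[NH:4]c1ccccc1F`. On the left, C8 carries two methyl groups, one of them C1 with H1 on it, and C8 is double-bonded to C2. C2 is joined to C7, which carries a third methyl group and is double-bonded to N4. N4 bears a phenyl ring with a fluorine on the carbon next to the point of attachment. On the right, the former H1 is bonded to N4 and C1 is a methylene end double-bonded to C8.

So H1-N4 forms and H1-C1 breaks. C1-C8 and C2-C7 each rise to a double bond, while C8-C2 and C7-N4 each drop to a single bond.

As drawn, from left to right, this step is a [1,5] sigmatropic shift of hydrogen from a methyl group, cis to the imine carbon and facing the lone pair of nitrogen, to the nitrogen of a 1-azadiene, giving a dienamine.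

The saddle point and the minima on both sides were optimised at B3LYP-D3(BJ)/def2-SVP, and every other level here is a single point on those geometries. Anyone planning around this step gets handed one barrier, so I want to see several. How high is the barrier at the geometry's own level? What does each of the other levels give? How far does each stand from the geometry's own level?

The setting, unless another is named: electronic energy, B3LYP-D3(BJ)/def2-SVP, the gas phase, with a barrier measured from the reactant at its lowest located minimum. The geometry's own level gives a 26.0 kcal/mol barrier at B3LYP-D3(BJ)/def2-SVP in the gas phase, in electronic energy, above the reactant at its lowest located minimum. The single points start with a 30.3 kcal/mol barrier at B3LYP/6-31G(d)//B3LYP-D3(BJ)/def2-SVP in the gas phase, in electronic energy, above the reactant at its lowest located minimum. Then comes a 26.5 kcal/mol barrier at B3LYP/def2-SVP//B3LYP-D3(BJ)/def2-SVP in the gas phase, in electronic energy, above the reactant at its lowest located minimum. The third single point gives a 29.8 kcal/mol barrier at B3LYP-D3(BJ)/6-31G(d)//B3LYP-D3(BJ)/def2-SVP in the gas phase, in electronic energy, above the reactant at its lowest located minimum. The calculation closes the series with a 28.6 kcal/mol barrier at ωB97X-D/def2-TZVP//B3LYP-D3(BJ)/def2-SVP in the gas phase, in electronic energy, above the reactant at its lowest located minimum.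

Now the other end of the step. Where does the dienamine stand against the starting imine? The geometry's own level gives a 4.0 kcal/mol reaction energy at B3LYP-D3(BJ)/def2-SVP in the gas phase, in electronic energy, between the reactant and the product, each at its lowest located minimum. The single points start with an 8.3 kcal/mol reaction energy at B3LYP/6-31G(d)//B3LYP-D3(BJ)/def2-SVP in the gas phase, in electronic energy, between the reactant and the product, each at its lowest located minimum. Then comes a 4.3 kcal/mol reaction energy at B3LYP/def2-SVP//B3LYP-D3(BJ)/def2-SVP in the gas phase, in electronic energy, between the reactant and the product, each at its lowest located minimum. The third single point gives an 8.1 kcal/mol reaction energy at B3LYP-D3(BJ)/6-31G(d)//B3LYP-D3(BJ)/def2-SVP in the gas phase, in electronic energy, between the reactant and the product, each at its lowest located minimum. The series closes with a 4.8 kcal/mol reaction energy at ωB97X-D/def2-TZVP//B3LYP-D3(BJ)/def2-SVP in the gas phase, in electronic energy, between the reactant and the product, each at its lowest located minimum.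

Back to the barrier, with each single point set beside the geometry's own level, in the same order. From B3LYP-D3(BJ)/def2-SVP to B3LYP/6-31G(d)//B3LYP-D3(BJ)/def2-SVP the barrier, counted from the reactant at its lowest located minimum, rises by 4.3 kcal/mol; both barriers are in electronic energy in the gas phase. For the next single point, from B3LYP-D3(BJ)/def2-SVP to B3LYP/def2-SVP//B3LYP-D3(BJ)/def2-SVP the barrier, counted from the reactant at its lowest located minimum, moves by 0.5 kcal/mol: the two values count as about the same; both barriers are in electronic energy in the gas phase. With the third, from B3LYP-D3(BJ)/def2-SVP to B3LYP-D3(BJ)/6-31G(d)//B3LYP-D3(BJ)/def2-SVP the barrier, counted from the reactant at its lowest located minimum, rises by 3.8 kcal/mol; both barriers are in electronic energy in the gas phase. And for the closing level of the series, from B3LYP-D3(BJ)/def2-SVP to ωB97X-D/def2-TZVP//B3LYP-D3(BJ)/def2-SVP the barrier, counted from the reactant at its lowest located minimum, rises by 2.6 kcal/mol; both barriers are in electronic energy in the gas phase.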